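`[CH:3]#[N+:1][CH2-:2].C[C:4](C)=[N:9]CC#N`

C3-C4, C2-N9: are these the bonds you have to make here, and does any bond have to break? Read the reaction as drawn: `[CH:3]#[N+:1][CH2-:2].C[C:4](C)=[N:9]CC#N>>C[C:4]1(C)[CH:3]=[N:1][CH2:2][N:9]1CC#N`. As drawn, from left to right, this step is a 1,3-dipolar cycloaddition of a nitrile ylide to an imine.

Yes, two bonds form, C3-C4 and C2-N9, and no atom leaves its partner. What goes is multiple bonding: C4-N9 drops to a single bond, and the triple bond of the ylide becomes a double bond between C3 and N1. What do you have on the left? The ylide is a chain of three heavy atoms: C3 carries one hydrogen and a triple bond to N1, N1 carries the formal positive charge, and C2, a methylene end, carries the formal negative charge. The imine has two methyl groups on C4 and a cyanomethyl group on N9. And on the right? You have one neutral molecule, with no formal charges, whose ring has five members, three carbons and two nitrogens. In that ring, C4 bears two methyl groups and is bonded to C3, a carbon with one hydrogen. C2 stands as a methylene between N1 and N9, and N9 has the cyanomethyl group as its third substituent.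

Both levels are run on one set of geometries, from B3LYP-D3(BJ)/def2-SVP; all energies are electronic energies in the gas phase; a reaction energy is the difference between the separate, relaxed molecules of the two sides. The reaction energy of this step is -60.6 kcal/mol at B3LYP-D3(BJ)/def2-SVP, -64.6 kcal/mol at ωB97M-V/def2-TZVP: a shift of -4.0 kcal/mol. For this class (45 counted steps), the shift has its median at -4.8 kcal/mol; -5.6 kcal/mol to -3.9 kcal/mol holds eight of ten; among those counted, this step lies inside that span. With a further step of this class in hand, the estimate of the reaction energy at ωB97M-V/def2-TZVP is the value at B3LYP-D3(BJ)/def2-SVP less 4.8 kcal/mol, give or take 0.9 kcal/mol, as far as that span reaches from the median; that margin is on the change of level alone. On this step: -60.6 kcal/mol less 4.8 kcal/mol gives -65.4 kcal/mol; the calculation at ωB97M-V/def2-TZVP has -64.6 kcal/mol; the difference, 0.8 kcal/mol, is inside the margin.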